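How far along its path does the saddle point of this rearrangement lie, and does this step go with its class?

Let us begin with the drawing, `C1CC(/[CH:4]=[CH:2]/[O:7][CH2:8][C:1]#[CH:9])C1>>C1CC([C@H:4]([CH:9]=[C:1]=[CH2:8])[CH:2]=[O:7])C1`, and read off what sits on or next to the reacting atoms. C4 carries a cyclobutyl group and one hydrogen, and a double bond joins it to C2. C2 carries one hydrogen and the oxygen O7. O7 is bonded on its other side to C8, a methylene carbon. C8 is bonded to C1, and a triple bond joins C1 to C9, the terminal alkyne carbon with its one hydrogen. Apart from the chain itself, C8 and C9 bear only hydrogens, and C1 bears nothing at all. The reactant is an enol ether with a cyclobutyl group at the carbon end of its double bond and a propargyl group on its oxygen.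

As drawn, from left to right, this step is a propargyl Claisen-type [3,3]-sigmatropic rearrangement to an allene.

Now let us walk through the step, atom by atom. The bond C4-C9 forms, joining the alkene carbon that bears the cyclobutyl group to the alkyne carbon that bears hydrogen. The bond O7-C8 breaks, and this cuts the propargyl chain off the oxygen. At the saddle point the reacting atoms C4, C2, O7, C8, C1 and C9 form a ring of six atoms.

The other bonds of that chain of atoms change their drawn order. C2-O7 rises to a double bond, and C2, with its hydrogen, becomes an aldehyde group. C4-C2 drops to a single bond. C8-C1 rises to a double bond. C1-C9 drops from a triple to a double bond. C9, C1 and C8 are now an allene, with C1 at its centre, C8 as its methylene end and C9 as the end that bears one hydrogen and the bond to C4.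

The product is an isomer of the reactant: no atom enters or leaves. Its C4 holds four different groups: a hydrogen, the cyclobutyl group, the aldehyde group through C2 and the allene through C9. It is drawn with a defined configuration at that carbon. The cyclobutyl group has a ring of four carbons, and no bond of that ring forms or breaks.

At B3LYP-D3(BJ)/def2-SVP in the gas phase: electronic energies, counted from the minimum at the reactant end of the path; a bond's progress is the share made of its change in Wiberg bond order between the path's two ends. The step has a barrier of 25.7 kcal/mol and a reaction energy of -24.1 kcal/mol. The saddle point in numbers: C4-C9 2.19 Å (bond order 0.33) and O7-C8 1.79 Å (bond order 0.53). At the saddle point the two forming and breaking bonds have come 39% of their way on the mean; its class, 206 steps computed alike, has a median of 39%, with eight of ten from 35% to 40%: this step lies at that median. Of these steps the half with a reaction energy of -23.6 kcal/mol or under has its saddle points at a median of 38%, the other half at 40%: in this class the bonds have come less far at the saddle points of the more downhill steps; this step is of the more downhill half. Beside two other classes computed alike, from the most downhill on, each with its median reaction energy and the median of how far the bonds have come at its saddle points: a 1,3-dipolar cycloaddition of a sulfine (a thiocarbonyl oxide) to an alkyne, 695 steps: -56.6 kcal/mol, 30%; this step's class, 206 steps: -23.6 kcal/mol, 39%; an electrocyclic ring opening of a cyclobutenone to a vinylketene, 709 steps: -1.0 kcal/mol, 59%. On a next step of this step's class allow for 4 points to either side of the class's median: eight of ten or more of its steps lie within that; less far the more downhill that next step is. At the more reliable ωB97M-V/def2-TZVP the median reaction energy for the 1,3-dipolar cycloaddition of a sulfine to an alkyne would be about -49 kcal/mol in place of -56.6 kcal/mol.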